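Question: when the carbene carbon of `F[C]F` adds across the triple bond of `CCC#CC(=O)OC`, how high is the barrier, how long are the two new bonds at the saddle point, and where on the path does that saddle point lie?

The forecaster could see the drawn structures, the list of bonds that change, the level and the medium; it could see no number from the calculation. The labelled reaction is `[F:8][C:5][F:9].CC[C:4]#[C:1]C(=O)OC>>CC[C:4]1=[C:1](C(=O)OC)[C@:5]1([F:8])[F:9]`. To fix the names, partner A is `[F:8][C:5][F:9]`, which bears C5, F8 and F9, and partner B is `CC[C:4]#[C:1]C(=O)OC`, which bears C1 and C4. C5 carries the two fluorine atoms F8 and F9 and nothing else. C4 carries the ethyl group and C1 carries the methyl ester group. In the product C5 is joined to both alkyne carbons, so a three-membered ring closes. Two bonds form, C5-C4 and C5-C1. The bond C4-C1, drawn triple in partner B, drops to a double bond in the drawn product.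

Now the reasoning from the structures alone. The forecaster pictured the alkyne's occupied pi density feeding the vacant orbital on C5. It reasoned that the fluorine lone pairs stabilise the carbene, and that part of this stabilisation would have to be given up on the way to the saddle point. The forecaster argued that the ester group would pull density out of the triple bond and so should raise the barrier further. The forecaster mistakenly thought the ethyl group would push the pi density toward C4 (in fact the ethyl and ester groups both shift it toward C1), and argued from that premise that the carbene should bind more tightly to C4 while the bond to C1 should stay longer. The forecaster judged that a stabilised carbene and a product ring costly to close should keep the saddle point from lying very near the reactants, and it concluded that the position would be central.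

The answer begins with the geometry of the saddle point. The optimised structure is a true transition state with a single imaginary frequency of 399i cm-1. In that structure the bond to the ethyl-bearing carbon appears as C5-C4 measuring 1.99 Å at the transition state. On this distance, the forecast of 2.22 Å for C5-C4 is 0.23 Å longer than the calculated value. The bond to the ester-bearing carbon comes out as C5-C1 measuring 2.51 Å. The forecast of 2.50 Å for C5-C1 is 0.01 Å shorter than the calculated value and counts as a hit. For scale, the closed ring has C5-C4 measuring 1.46 Å at the product end of the path and C5-C1 measuring 1.45 Å.

The motion across the saddle point can be divided between the two contacts: of the stretching of the two forming bonds in the imaginary mode, C5-C4 makes up 80%, and of the stretching of the two forming bonds in the imaginary mode, C5-C1 makes up 20%.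

The next question is how far the bonding has come. A convention is needed here: the bond orders are of Wiberg's kind, in the IAO basis, at B3LYP-D3(BJ)/def2-SVP. On that scale the bond order of C5-C4 at the transition state, 0.38, is larger than that of C5-C1, 0.29. The alkyne bond keeps a bond order of 2.38 for C4-C1 at the transition state. Set against the whole change, C5-C4 stands at 38% of its change in bond order, and C5-C1 stands at 27% of its change in bond order. Over both contacts, the two forming bonds have made 33% of their change in bond order on average. The calculation also assigns a synchronicity of 0.83 at the transition state, and along the path the bonds change in one stage. As to where the saddle point lies, the blind forecast that the transition state would be central does not hold: the transition state is early.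

Before the energies, the frontier orbitals of the two partners can be set against each other: the gap from the HOMO of partner B to the LUMO of partner A at B3LYP-D3(BJ)/def2-SVP, 5.0 eV, is smaller than the gap from the HOMO of partner A to the LUMO of partner B at B3LYP-D3(BJ)/def2-SVP, 7.2 eV.

Energies come last, and they need their convention: unless something else is named, an energy here is an electronic energy at ωB97M-V/def2-TZVP on geometries from B3LYP-D3(BJ)/def2-SVP in the gas phase, and a barrier is counted from the separated molecules. Splitting the saddle point into its two distorted fragments shows where the cost sits, because the electronic distortion energy of partner B at B3LYP-D3(BJ)/def2-SVP in the gas phase, 6.8 kcal/mol, is larger than that of partner A, 0.3 kcal/mol. Against this cost stands an electronic interaction energy of -4.2 kcal/mol between the two distorted partners at the transition state at B3LYP-D3(BJ)/def2-SVP in the gas phase. At the level of the geometry itself the climb is a barrier in electronic energy above the separated molecules at B3LYP-D3(BJ)/def2-SVP in the gas phase that comes to 3.0 kcal/mol. For the ring closure as a whole the calculation finds a -51.2 kcal/mol reaction energy in electronic energy between the separate, relaxed molecules of the two sides at ωB97M-V/def2-TZVP//B3LYP-D3(BJ)/def2-SVP in the gas phase. The single-point energy on the same geometry yields a barrier in electronic energy above the separated molecules at ωB97M-V/def2-TZVP//B3LYP-D3(BJ)/def2-SVP in the gas phase that comes to 9.7 kcal/mol. Regarding this height, the blind forecast of 16.0 kcal/mol for the barrier in electronic energy above the separated molecules at ωB97M-V/def2-TZVP//B3LYP-D3(BJ)/def2-SVP in the gas phase lies 6.3 kcal/mol over the calculated value.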